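`CCC[C:6]1=[C:1](C(F)(F)F)[C@H:4]2CC[C@@H:5]1[C:9]2=[O:3]>>CCC[C:6]1=[CH:5]CC[CH:4]=[C:1]1C(F)(F)F.[C-:9]#[O+:3]`

`COC(OC)[C:6]1=[C:1](C(F)(F)F)[C@@H:4]2CC[C@H:5]1[C:9]2=[O:3]>>COC(OC)[C:6]1=[CH:5]CC[CH:4]=[C:1]1C(F)(F)F.[C-:9]#[O+:3]`

Taken from left to right as drawn, the one reaction is a cheletropic loss of carbon monoxide from a cyclic ketone to a diene and so is the other.

Both the propyl member and the dimethoxymethyl member have one bicyclic ketone on the left-hand side and two separate molecules on the right-hand side: a cyclic diene and carbon monoxide. In each ketone, a six-membered carbon ring carries a one-carbon carbonyl bridge across two of its atoms. The bridge atom is C9, double-bonded to O3, and the bridgeheads it joins are C4 and C5. C4 is bonded to C1 and C5 to C6, and C1 and C6 share the double bond of the ring; C1 bears a trifluoromethyl group. On the right-hand side, C4-C9 and C5-C9 are gone, and C9 and O3 stand as carbon monoxide with a triple bond between them. In the ring, C4-C1 rises to a double bond, C6-C5 rises to a double bond, and C1-C6 drops to a single bond. The one group changed is the substituent on C6: a propyl group in the propyl member, a dimethoxymethyl group in the dimethoxymethyl member. On the left-hand side it sits on an atom whose bonds change, C6, which is next to C5 and two bonds from C9. On the right-hand side it stands on the same atom, now an inner carbon of the diene, between C1 and C5.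

Gas phase and electronic energy are common to the four reaction energies; a difference of 1.0 kcal/mol or less is too close to call; above that, the lower reaction energy is the more negative or less positive one; at neither level is a structure relaxed again: reactants and products stand as optimised at B3LYP-D3(BJ)/def2-SVP; for both members the reaction energy is taken between the separate, relaxed molecules of the two sides, right-hand side less left-hand side.

The propyl member's reaction energy at M06-2X/def2-TZVP amounts to 6.2 kcal/mol, the dimethoxymethyl member's to 5.1 kcal/mol: the dimethoxymethyl member is lower in reaction energy by 1.1 kcal/mol.

At ωB97M-V/def2-TZVP the propyl member shows a reaction energy of 8.9 kcal/mol, the dimethoxymethyl member one of 8.4 kcal/mol; with a difference of 0.5 kcal/mol no lower member is named.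

The dimethoxymethyl member's reaction energy less the propyl member's equals the energy of an exchange on paper, in which the dimethoxymethyl member's reaction runs forwards and the propyl member's backwards.

The propyl member's reaction energy shifts by +2.7 kcal/mol between M06-2X/def2-TZVP and ωB97M-V/def2-TZVP; the dimethoxymethyl member's shifts by +3.3 kcal/mol; the difference between the two changes by 0.6 kcal/mol, from -1.1 kcal/mol to -0.5 kcal/mol.

For this class the count runs over 320 pairs, which draw on 264 reactions: one reaction energy shifts by 1.8 kcal/mol and a pair's difference by 0.3 kcal/mol (median sizes); in eight pairs out of ten the difference changes by 0.5 kcal/mol at most; 173 pairs can be ranked at M06-2X/def2-TZVP, and at ωB97M-V/def2-TZVP the ranking is unchanged in 154, reversed in none and lost, as too close, in 19; this pair was itself counted.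

Looking ahead to the next pair of this class, carry the difference at M06-2X/def2-TZVP over unchanged; eight times out of ten the difference at ωB97M-V/def2-TZVP lies within 0.5 kcal/mol of that; of the 173 ranked pairs the ranking survives in 154; the 0.3 kcal/mol of a difference compares with 1.8 kcal/mol for a reaction energy on its own: at least double; agreement between the two settings is counted; the accuracy of either level is a separate matter.

In this pair the difference changes by 0.6 kcal/mol, outside the rule's 0.5 kcal/mol; the dimethoxymethyl member lies lower at M06-2X/def2-TZVP, while at ωB97M-V/def2-TZVP no lower member can be named.

How often such an estimate holds was counted on some computed cases of the class; for further cases it may hold less often.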